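`C[C:4]1=[CH:8]C[CH:6]=[CH:1]1.CCC[CH:5]=[O:9]`

A methyl group sits on C4 of the five-membered ring, and a propyl group sits on the aldehyde carbon C5: `C[C:4]1=[CH:8]C[CH:6]=[CH:1]1.CCC[CH:5]=[O:9]>>CCC[C@@H:5]1[C@@H:6]2C[C@@H:8]([C:4](C)=[CH:1]2)[O:9]1`. C6 and C8 are the ends of the diene, each a ring carbon with one hydrogen, and the ring methylene joins them. The methyl carbon C4 stands next to C8, while C1, next to C6, bears a hydrogen. C5 bears the propyl group and a hydrogen, and O9 is its double-bond partner.

Reading the two sides, C6-C5 forms and C8-O9 forms. C5-O9 drops to a single bond, as do C6-C1 and C4-C8, and C1-C4 rises to a double bond. The step drawn here, read from left to right, is a hetero-Diels-Alder reaction of a diene with a heterodienophile.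

At the saddle point the reacting atoms form a ring of six atoms, and its shape is exo, with the propyl group as the reference. That saddle point and the minima on both sides were optimised at B3LYP-D3(BJ)/def2-SVP in gas phase, and every other level here is a single point on those geometries. Before I plan around a figure for this reaction, I want to know which level it belongs to. How high is the barrier at each level? What does each level give for the energy of the whole reaction?

Unless the sentence names something else, read every energy as electronic energy at B3LYP-D3(BJ)/def2-SVP in the gas phase and every barrier as measured from the separated molecules. The calculation at the geometry's own level arrives at a 19.3 kcal/mol barrier at B3LYP-D3(BJ)/def2-SVP in the gas phase, in electronic energy, above the separated molecules. Changing the basis set gives an 18.0 kcal/mol barrier at B3LYP-D3(BJ)/6-31G(d)//B3LYP-D3(BJ)/def2-SVP in the gas phase, in electronic energy, above the separated molecules. Changing the method on the original basis set gives a 22.1 kcal/mol barrier at ωB97X-D/def2-SVP//B3LYP-D3(BJ)/def2-SVP in the gas phase, in electronic energy, above the separated molecules.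

Now the energy of the whole reaction. The geometry's own level yields a -9.1 kcal/mol reaction energy at B3LYP-D3(BJ)/def2-SVP in the gas phase, in electronic energy, between the separate, relaxed molecules of the two sides. The other basis set brings a -10.2 kcal/mol reaction energy at B3LYP-D3(BJ)/6-31G(d)//B3LYP-D3(BJ)/def2-SVP in the gas phase, in electronic energy, between the separate, relaxed molecules of the two sides. The other method brings a -13.8 kcal/mol reaction energy at ωB97X-D/def2-SVP//B3LYP-D3(BJ)/def2-SVP in the gas phase, in electronic energy, between the separate, relaxed molecules of the two sides.

How far does each barrier sit from the one at the geometry's own level? Taking the levels in the order used above, in electronic energy in the gas phase, the change from B3LYP-D3(BJ)/def2-SVP to B3LYP-D3(BJ)/6-31G(d)//B3LYP-D3(BJ)/def2-SVP lowers the barrier, counted from the separated molecules, by 1.3 kcal/mol. Next, in electronic energy in the gas phase, the change from B3LYP-D3(BJ)/def2-SVP to ωB97X-D/def2-SVP//B3LYP-D3(BJ)/def2-SVP raises the barrier, counted from the separated molecules, by 2.8 kcal/mol.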